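Student: Which bonds change when this ring gives up carbon dioxide, and what barrier does the step have?

Tutor: Read the groups off the reaction as drawn: `CC[c:4]1[n:3][n:1](CC)[c:8](=O)[o:2]1>>CC[C:4]#[N+:3][N-:1]CC.O=[C:8]=[O:2]`. As drawn, from left to right, this step is a loss of carbon dioxide from a 1,3,4-oxadiazol-2(3H)-one to a nitrile imine. The reactant `CC[c:4]1[n:3][n:1](CC)[c:8](=O)[o:2]1` is a five-membered ring made of C4, N3, N1, C8 and O2. An ethyl group sits on C4 and a second ethyl group sits on N1, while C8 carries a carbonyl oxygen outside the ring. O2 links C8 to C4, and N3 carries no substituent. Two bonds break: C4-O2 and N1-C8. One fragment is carbon dioxide, `O=[C:8]=[O:2]`, with C8 bonded to its carbonyl oxygen and to O2. In that fragment the C8-O2 bond rises to a double bond. The other fragment is the nitrile imine `CC[C:4]#[N+:3][N-:1]CC`, an open chain with an ethyl group at each end. In this chain C4 is joined to N3 by a triple bond as drawn. N3 bears a formal positive charge and N1 bears a formal negative charge.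

A solvent model enters by single points alone, on the geometries optimised in the gas phase; a barrier is counted from the reactant at its lowest located minimum; the barriers told here are electronic energies, all at B3LYP-D3(BJ)/def2-SVP. For this step the calculation gives a barrier of 54.0 kcal/mol in the gas phase and of 48.7 kcal/mol in a conductor-like polarizable continuum model of acetonitrile, a shift of -5.3 kcal/mol with the change of medium. Looking at all 111 counted steps of this class, the barrier shifts by a median of -4.0 kcal/mol, in eight of ten steps by -5.4 kcal/mol to -2.7 kcal/mol; this step is one of the counted; it lies within that span. Where a further step of this class comes in, the barrier in the conductor-like model of acetonitrile is estimated as the one in the gas phase less 4.0 kcal/mol; the margin on that is 1.4 kcal/mol (so far does the span reach from its median); the margin is as wide as the shift scatters in the class and says nothing of a model's accuracy. Worked through for this step, 54.0 kcal/mol less 4.0 kcal/mol equals 50.0 kcal/mol, beside 48.7 kcal/mol computed in the conductor-like model of acetonitrile, so that 1.3 kcal/mol lies between the two, inside the margin; had nothing been taken off, 5.3 kcal/mol would lie between the two.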